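`C1CCC([S@:7]([S:8][CH3:5])=[O:9])C1>>[CH2:5]=[S:8].C1CCC([S:7][OH:9])C1`

`Brc1ccc([S@:7]([S:8][CH3:5])=[O:9])cc1>>[CH2:5]=[S:8].Brc1ccc([S:7][OH:9])cc1`

The two reactions shown share their class: either one, taken from left to right as drawn, is a syn elimination of a thiosulfinate over five centres, giving a thiocarbonyl compound and a sulfenic acid.

The cyclopentyl member and the 4-bromophenyl member share the same labelled core: a methyl carbon, C5, carrying H5 and bonded to S8; S8 is bonded to S7, and S7 carries O9 through a double bond. On the left-hand side of each reaction stands this one molecule. On the right-hand side stand two molecules: the small thiocarbonyl compound, identical for both members, with C5 double-bonded to S8, and a sulfenic acid, in which S7 carries O9 and O9 carries the former H5.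

Compare the two sides. H5-O9 is a new bond. H5-C5 is lost, and S8-S7 breaks. C5-S8 rises to a double bond, and in the drawing of both members S7-O9 drops to a single bond.

The one change from member to member is the group on S7: a cyclopentyl ring in the cyclopentyl member, a 4-bromophenyl ring in the 4-bromophenyl member. On the left-hand side, a ring carbon of this group is bonded directly to S7, an atom whose bonds change. On the right-hand side, the group sits on that same atom, in the sulfenic acid. The bromine stands on the ring carbon opposite the one bonded to S7.

Reactants and products keep their gas-phase structures, and the solvent model is applied to these in a single-point calculation; what is compared throughout is the electronic reaction energy at B3LYP-D3(BJ)/def2-SVP; a reaction energy is, for both members, the difference between the separate, relaxed molecules of the two sides, left-hand side subtracted from right-hand side; which member has the lower, that is the more negative, reaction energy is said only for differences above 1.0 kcal/mol.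

The cyclopentyl member has a reaction energy of 22.8 kcal/mol in the gas phase, the 4-bromophenyl member one of 20.7 kcal/mol; the difference comes to 2.1 kcal/mol, and the lower value belongs to the 4-bromophenyl member.

For the reaction energy in a conductor-like polarizable continuum model of toluene the calculation returns 22.1 kcal/mol for the cyclopentyl member and 19.5 kcal/mol for the 4-bromophenyl member: the 4-bromophenyl member is lower in reaction energy by 2.6 kcal/mol.

Run the 4-bromophenyl member's reaction forwards and the cyclopentyl member's backwards, on paper: the energy of that exchange is the 4-bromophenyl member's reaction energy less the cyclopentyl member's.

Putting the conductor-like model of toluene in place of the gas phase shifts the cyclopentyl member's reaction energy by -0.7 kcal/mol and the 4-bromophenyl member's by -1.2 kcal/mol: the difference goes from -2.1 kcal/mol to -2.6 kcal/mol, a change of 0.5 kcal/mol.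

For 64 pairs from 51 reactions of the class, a pair's difference changes by a median of 0.2 kcal/mol, against 1.2 kcal/mol for a reaction energy alone, both as sizes; in eight pairs out of ten the change is 0.7 kcal/mol or less; for the 52 pairs that can be ranked in the gas phase, the ranking in the conductor-like model of toluene is the same in 49, reversed in none and too close to call in 3; this pair is part of that count.

If a further pair from the class is to be judged, the difference in the conductor-like model of toluene can be put equal to the one in the gas phase, a rule that is off by 0.7 kcal/mol or less eight times out of ten; in 49 of the 52 ranked pairs the lower member stays the same; the 0.2 kcal/mol of a difference compares with 1.2 kcal/mol for a reaction energy on its own: at least double; whether the continuum model is right in itself, these counts do not say.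

For this pair the rule is off by 0.5 kcal/mol, a miss within the 0.7 kcal/mol that covers eight pairs in ten; and the 4-bromophenyl member keeps the lower reaction energy from the gas phase to the conductor-like model of toluene.

How often such an estimate holds was counted on some computed cases of the class; for further cases it may hold less often.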